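At the reactant end of the path, before any bond has started to change, two intact molecules are present: methanol and an imine. Written with labels on the reacting atoms, the reaction is `[CH3:9][OH:6].C/[N:7]=[CH:4]/CC(F)(F)F>>[CH2:9]=[O:6].C[NH:7][CH2:4]CC(F)(F)F`. As drawn, from left to right, this step is an uncatalysed transfer of two hydrogens from an alcohol to an imine.

Methanol, `[CH3:9][OH:6]`, has one carbon, C9, and one oxygen, O6. C9 carries three hydrogens, one of which is named H9, and O6 carries the single hydrogen H6. The two hydrogens that leave methanol therefore stand on neighbouring atoms, H9 on carbon and H6 on oxygen, and C9 bears no group beyond its hydrogens and O6.

The imine, `C/[N:7]=[CH:4]/CC(F)(F)F`, has its double bond between N7 and C4. N7 bears a methyl group. C4 bears one hydrogen and a methylene group, and that methylene group in turn bears a trifluoromethyl group. The three fluorines thus sit on the carbon next but one to C4, and neither reacting atom of the imine carries a fluorine itself.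

Four bonds form or break in this one step. H9-C4 forms and H6-N7 forms, while H9-C9 breaks and O6-H6 breaks. H9 thus moves from carbon to carbon, from C9 to C4, and H6 moves from oxygen to nitrogen, from O6 to N7. Two further bonds change without forming or breaking: C9-O6 rises to a double bond, and C4-N7 drops to a single bond.

The right-hand side of the reaction holds two molecules. One is formaldehyde, `[CH2:9]=[O:6]`, in which C9 keeps its two unnamed hydrogens. The other is the secondary amine `C[NH:7][CH2:4]CC(F)(F)F`. In the amine, N7 bears its methyl group, the former H6 and C4, and C4 bears the former H9, its original hydrogen and the methylene group with the trifluoromethyl group beyond it. The methyl group on N7 and the whole trifluorinated chain appear on the right as they stood on the left.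

How far a bond has come means the share that it has made of its change in Wiberg bond order between the path's two ends; energies are electronic, at B3LYP-D3(BJ)/def2-SVP, in the gas phase, counted from the complex of the two partners. 34.1 kcal/mol up to the saddle point, +4.8 kcal/mol from end to end of the path. The saddle point has H9-C4 at 1.53 Å (bond order 0.33), H6-N7 at 1.15 Å (bond order 0.59), H9-C9 at 1.28 Å (bond order 0.59) and O6-H6 at 1.35 Å (bond order 0.30). 50%: so far, on the mean, the four forming and breaking bonds have come at the saddle point; over 92 steps of the class, computed alike, the median is 51%, and the middle eight tenths run from 49% to 56%: this step lies at the lower edge of that span, within a point of its end. Cut in two at their median reaction energy, +4.0 kcal/mol, these steps part so: the half with the lower reaction energies has its saddle points at a median of 50%, the other half at 54%: in this class the bonds have come less far at the saddle points of the steps with the lower reaction energies; this step is of the half with the higher reaction energies. Three classes, computed alike and ordered by their median reaction energies, each with that median and, behind it, the median of how far the bonds have come at its saddle points: 99 steps of the kind a gas-phase shift of a hydrogen from oxygen to silicon within the Lewis adduct of a silylene with a single water or alcohol molecule, the second half of the insertion into the O-H bond: -55.3 kcal/mol, 60%; 56 steps of the kind a 1,3-dipolar cycloaddition of a nitrile oxide to a carbonyl group: -28.4 kcal/mol, 30%; this step's own class, 92 steps: +4.0 kcal/mol, 51%. On a next step of this step's class allow for 5 points to either side of the class's median: eight of ten or more of its steps lie within that; less far the lower that next step's reaction energy.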